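`Cl[C:4]#[N+:3][O-:2].COC(=O)[C:7]1=[CH:5]CCC1=O`

Five atoms carry all the change in this step: O2, N3 and C4 of the chloro-substituted three-atom partner `Cl[C:4]#[N+:3][O-:2]`, and C5 and C7 of the ring alkene in `COC(=O)[C:7]1=[CH:5]CCC1=O`. At the saddle point these reacting atoms form a ring of five, with a carbonyl group s-cis to the reacting double bond beside it. Two new bonds are made. C4-C5 forms between the chlorine-bearing carbon and the alkene carbon that holds a hydrogen. O2-C7 forms between the negatively charged oxygen and the alkene carbon that holds the methyl ester group. Inside the three-atom partner, C4-N3 drops to a double bond. In the other partner, C5-C7 drops to a single bond. The result is `COC(=O)[C@@:7]12C(=O)CC[C@@H:5]1[C:4](Cl)=[N:3][O:2]2`, a bicycle in which the new heterocycle shares the C5-C7 edge with the cyclopentanone. C7 ends up bonded to four non-hydrogen atoms, with the ketone carbon, the ester carbon, O2 and C5 around it.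

The saddle point and the minima on both sides were optimised at B3LYP-D3(BJ)/def2-SVP in the gas phase. Four further levels were then applied to those same structures as single points. For somebody who wants to quote a barrier for this cycloaddition, the open questions are practical ones. How high is the barrier at the level of the geometries? What does each of the other levels do to that number? And how much energy does ring closure release at each of them?

One convention comes before any energy: unless something else is named, an energy here is an electronic energy at B3LYP-D3(BJ)/def2-SVP in the gas phase, and a barrier is counted from the separated molecules.

The shifts come ahead of the barriers, with the levels taken one functional after another. With the plain version of the starting functional and a different small basis set, in electronic energy in the gas phase, the change from B3LYP-D3(BJ)/def2-SVP to B3LYP/6-31G(d)//B3LYP-D3(BJ)/def2-SVP raises the barrier, counted from the separated molecules, by 7.1 kcal/mol. When only the basis set is exchanged, in electronic energy in the gas phase, the change from B3LYP-D3(BJ)/def2-SVP to B3LYP-D3(BJ)/def2-TZVP//B3LYP-D3(BJ)/def2-SVP raises the barrier, counted from the separated molecules, by 3.5 kcal/mol. For the third level, in electronic energy in the gas phase, the change from B3LYP-D3(BJ)/def2-SVP to M06-2X/def2-TZVP//B3LYP-D3(BJ)/def2-SVP raises the barrier, counted from the separated molecules, by 9.1 kcal/mol. For the fourth, in electronic energy in the gas phase, the change from B3LYP-D3(BJ)/def2-SVP to PBE0-D3(BJ)/def2-SVP//B3LYP-D3(BJ)/def2-SVP moves the barrier, counted from the separated molecules, by 0.7 kcal/mol, which counts as about the same.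

Now the barriers themselves. The starting point is a barrier of 1.9 kcal/mol in electronic energy above the separated molecules at B3LYP-D3(BJ)/def2-SVP in the gas phase. Next in the list stands a barrier of 9.1 kcal/mol in electronic energy above the separated molecules at B3LYP/6-31G(d)//B3LYP-D3(BJ)/def2-SVP in the gas phase. The single point after that yields a barrier of 5.4 kcal/mol in electronic energy above the separated molecules at B3LYP-D3(BJ)/def2-TZVP//B3LYP-D3(BJ)/def2-SVP in the gas phase. Then comes a barrier of 11.1 kcal/mol in electronic energy above the separated molecules at M06-2X/def2-TZVP//B3LYP-D3(BJ)/def2-SVP in the gas phase. The list of barriers closes with a barrier of 2.6 kcal/mol in electronic energy above the separated molecules at PBE0-D3(BJ)/def2-SVP//B3LYP-D3(BJ)/def2-SVP in the gas phase.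

What remains is the energy of the product against the two starting molecules, in the same order of levels. The calculation finds a -45.8 kcal/mol reaction energy in electronic energy between the separate, relaxed molecules of the two sides at B3LYP-D3(BJ)/def2-SVP in the gas phase. The second entry is a -42.4 kcal/mol reaction energy in electronic energy between the separate, relaxed molecules of the two sides at B3LYP/6-31G(d)//B3LYP-D3(BJ)/def2-SVP in the gas phase. The third is a -41.6 kcal/mol reaction energy in electronic energy between the separate, relaxed molecules of the two sides at B3LYP-D3(BJ)/def2-TZVP//B3LYP-D3(BJ)/def2-SVP in the gas phase. The fourth is a -48.6 kcal/mol reaction energy in electronic energy between the separate, relaxed molecules of the two sides at M06-2X/def2-TZVP//B3LYP-D3(BJ)/def2-SVP in the gas phase. The fifth is a -51.6 kcal/mol reaction energy in electronic energy between the separate, relaxed molecules of the two sides at PBE0-D3(BJ)/def2-SVP//B3LYP-D3(BJ)/def2-SVP in the gas phase.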